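`COC(=O)[C:7]1=[CH:4][CH:9]=[CH:3]C1.FC(F)[CH:1]=[O:6]`

A ring of six atoms, C7, C4, C9, C3, C1 and O6, is where the bonds change in `COC(=O)[C:7]1=[CH:4][CH:9]=[CH:3]C1.FC(F)[CH:1]=[O:6]>>COC(=O)[C@@:7]12C[C@@H:3]([CH:9]=[CH:4]1)[C@@H:1](C(F)F)[O:6]2`. As drawn, from left to right, this step is a hetero-Diels-Alder reaction of a diene with a heterodienophile.

The double bonds of the diene `COC(=O)[C:7]1=[CH:4][CH:9]=[CH:3]C1` are C4-C7 and C3-C9. C7 carries the ester group, and a ring methylene links C7 and C3. The partner `[O:6]=[CH:1]C(F)F` brings the carbon-oxygen double bond C1-O6, with the difluoromethyl group on C1. Two bonds form, C3-C1 and C7-O6. C4-C7 drops to a single bond, C3-C9 drops to a single bond, C1-O6 drops to a single bond, and C9-C4 rises to a double bond. The transition state is endo with respect to the difluoromethyl group, and s-cis at the carbonyl group on C7.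

How high is the pass between the two ends of this step, and from where is its height counted? The same saddle point stands behind each barrier below. Energies are given in electronic energy at ωB97M-V/def2-TZVP//B3LYP-D3(BJ)/def2-SVP in the gas phase and a barrier is counted from the separated molecules, unless something else is named. On that footing, the step faces a 15.9 kcal/mol barrier above the separated molecules, in electronic energy at ωB97M-V/def2-TZVP//B3LYP-D3(BJ)/def2-SVP in the gas phase.

What if the count starts elsewhere? The two partners also form a complex, and that minimum is a starting point of its own. Counted from there, the step faces a 22.1 kcal/mol barrier above the complex of the two partners, in electronic energy at ωB97M-V/def2-TZVP//B3LYP-D3(BJ)/def2-SVP in the gas phase.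

How far apart do the two zeros lie? Counted from the complex of the two partners the barrier in electronic energy at B3LYP-D3(BJ)/def2-SVP in the gas phase is 9.3 kcal/mol higher than counted from the separated molecules. Keep basis-set superposition in mind: with a double-zeta basis, partners that sit close use each other's basis functions, so the complex and the saddle point both come out a few kcal/mol too low relative to the separated molecules.

What do other levels give for the same structures? Keeping the structures of the saddle point and of the minima on both sides as B3LYP-D3(BJ)/def2-SVP gave them, the barrier in electronic energy above the separated molecules in the gas phase is 12.0 kcal/mol at B3LYP-D3(BJ)/def2-SVP, 15.3 kcal/mol at M06-2X/6-311+G(d,p), 14.4 kcal/mol at ωB97X-D/def2-SVP and 15.9 kcal/mol at ωB97M-V/def2-TZVP.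

How do two of these stand against the reference? With B3LYP-D3(BJ)/def2-SVP as the reference, M06-2X/6-311+G(d,p)//B3LYP-D3(BJ)/def2-SVP gives a barrier, counted from the separated molecules, that is 3.3 kcal/mol higher, in electronic energy in the gas phase. With B3LYP-D3(BJ)/def2-SVP as the reference, ωB97X-D/def2-SVP//B3LYP-D3(BJ)/def2-SVP gives a barrier, counted from the separated molecules, that is 2.4 kcal/mol higher, in electronic energy in the gas phase.

Where does the step lead? Beyond the saddle point, the path reaches the product `COC(=O)[C@]12C=C[C@H](C1)[C@@H](C(F)F)O2`. The step has a -0.8 kcal/mol reaction energy between the minima at the two ends of the path, in electronic energy at B3LYP-D3(BJ)/def2-SVP in the gas phase. It also has a -7.4 kcal/mol reaction energy between the minima at the two ends of the path, in electronic energy at ωB97M-V/def2-TZVP//B3LYP-D3(BJ)/def2-SVP in the gas phase.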